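Which groups sit on or next to the reacting atoms in `c1cc([C:6]([CH:10]=[C:1]=[O:2])=[O:3])ccn1.C[C:9]#[CH:7]>>C[c:9]1[c:1](=[O:2])[cH:10][c:6](-c2ccncc2)[o:3][cH:7]1`?

The step drawn here, read from left to right, is a [4+2] cycloaddition of an alpha-oxoketene with an alkyne to a 4H-pyran-4-one.

On the left, `[O:2]=[C:1]=[CH:10][C:6](=[O:3])c1ccncc1` holds a ketone and a ketene in one molecule. The ketone carbon C6 carries a pyridine ring, bonded through the ring carbon opposite its nitrogen, and the reacting oxygen O3 is the ketone's oxygen. The reacting chain runs from O3 through C6 and C10 to C1, the central carbon of the ketene, and C10 bears one hydrogen. The partner, `[CH:7]#[C:9]C`, is propyne: its triple bond is C7-C9, with a hydrogen on C7 and a methyl group on C9.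

Which bonds are new on the right? Two bonds form. O3-C7 joins the ketone oxygen to the hydrogen-bearing alkyne carbon, and C1-C9 joins the ketene carbon to the methyl-bearing alkyne carbon.

What is gone? No bond breaks outright in the drawing. O3-C6 drops to a single bond, and so does C10-C1. C6-C10 rises to a double bond. C7-C9 drops from a triple to a double bond.

What stands on the right? The single product, `C[c:9]1[cH:7][o:3][c:6](-c2ccncc2)[cH:10][c:1]1=[O:2]`, is a six-membered ring with one oxygen and one ketone group in it. Its ketone carbon is C1, with the methyl-bearing C9 beside it, and the pyridine ring stands on C6, beside O3.

Energies, geometries and harmonic frequencies alike come from B3LYP-D3(BJ)/def2-SVP, gas phase; the two reaction energies told here are taken between the separate, relaxed molecules of the two sides, as the product side's energy less the reactant side's; in this class two molecules become one; free energies are for ideal gases at 298.15 K, each species at 1 atm. This step's reaction energy: -63.1 kcal/mol in electronic energy, -44.6 kcal/mol in free energy; the correction is +18.5 kcal/mol. +14.3 kcal/mol is the entropy term by itself: two freely moving molecules have become one, which trades translation and rotation for vibration; the rest of the correction, +4.2 kcal/mol, is zero-point energy and thermal enthalpy.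

Taking every class together, over 22,021 computed steps in which two molecules become one, none larger than 28 non-hydrogen atoms, +18.1 kcal/mol is the median correction, and from +16.1 kcal/mol to +19.7 kcal/mol lie four in five; without a class to go by, the estimate is the electronic reaction energy plus 18.1 kcal/mol, give or take 2.0 kcal/mol. The margin is too narrow for some kinds of joining, though, whose correction is only about 15 kcal/mol. In this one class 277 steps are counted: median correction +18.8 kcal/mol, four fifths of them between +17.5 kcal/mol and +20.1 kcal/mol; the step told here stands inside that range. The reaction energy in free energy of a further step of this class is estimated by its electronic reaction energy plus 18.8 kcal/mol, the margin being 1.3 kcal/mol, as far as that range reaches from the median; neither margin says how accurate a reaction energy is at this level: each measures the spread of the correction.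

Here the rule by the count of molecules yields -45.0 kcal/mol and the calculation -44.6 kcal/mol: a gap of 0.4 kcal/mol, inside that rule's margin of 2.0 kcal/mol. With the class known, -63.1 kcal/mol plus 18.8 kcal/mol comes to -44.3 kcal/mol, which leaves 0.3 kcal/mol to the computed -44.6 kcal/mol, inside the class's margin of 1.3 kcal/mol; on this step the class's rule is the closer of the two. On the same geometries the more reliable ωB97M-V/def2-TZVP gives this step an electronic reaction energy of -56.1 kcal/mol.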